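`C=[N:9]/C(N)=[C:1](/C)[CH2:6]C`

Two bonds carry this rearrangement: C6-N9 forms and C6-C1 breaks. In the reactant `C=[N:9]/C(N)=[C:1](/C)[CH2:6]C`, the methylene carbon C6 of the ethyl group is attached to the alkene carbon C1, which also bears a methyl group. C1 is doubly bonded to a carbon that holds an amino group and the imine nitrogen N9, and N9 in turn is doubly bonded to a terminal methylene group. In the product `C=[N+:9](/C(N)=[C-:1]/C)[CH2:6]C`, the ethyl group stands on N9, which is drawn with a formal positive charge, and C1 is drawn with a formal negative charge. The whole change is thus the transfer of an ethyl group from carbon to nitrogen across one intervening carbon. The reacting atoms C1, that intervening carbon, N9 and C6 form a ring of four atoms at the transition state.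

The structures alone leave several things open. Where on the path does the transition state lie? How high is it? How are C6-N9 and C6-C1 placed relative to one another as they change? Does the transfer pass through one stage or several?

Two conventions apply throughout. For the electronic descriptors, charges are IAO charges and bond orders are Wiberg bond orders in the IAO basis. For the energies, unless something else is named, an energy here is an electronic energy at B3LYP-D3(BJ)/def2-SVP in the gas phase, and a barrier is counted from the minimum at the reactant end of the path.

On the number of stages, the calculation finds that the path has a single stage. The path can then be followed from the reactant end, and the thing to look at is the migrating carbon C6 and its two contacts, one to C1 and one to N9. The calculation gives the following position for C6: 49% into the stretch of the path in which the bonds change, the electronic energy at B3LYP-D3(BJ)/def2-SVP in the gas phase stands at 97.0 kcal/mol above the minimum at the reactant end of the path; C6-N9 is 2.16 Å long (bond order 0.21), C6-C1 is 2.31 Å long (0.63).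

The next matter is the progress of each bond by itself. According to the calculation, C6-C1 reaches half of its change at 56% of the stretch of the path in which the bonds change, and C6-N9 reaches half of its change at 68% of that stretch.

The location of the saddle point comes next: the transition state comes at 65% of that stretch. As a description of its character, judged by how far the bond changes have come, the transition state is central. For its height the calculation gives a 102.2 kcal/mol barrier in electronic energy above the minimum at the reactant end of the path at B3LYP-D3(BJ)/def2-SVP in the gas phase. A single-point evaluation on the same geometries gives a 107.1 kcal/mol barrier in electronic energy above the minimum at the reactant end of the path at ωB97M-V/def2-TZVP//B3LYP-D3(BJ)/def2-SVP in the gas phase.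

What remains is the product end of the stretch, where the ethyl group is to be found on nitrogen and C1 is left with only its methyl group and its double bond. The quantities of interest are again the two contacts of C6, and the energy that the charge-separated arrangement retains. Close to the end of the bond changes, the calculation places the system as follows: 97% into the stretch of the path in which the bonds change, the electronic energy at B3LYP-D3(BJ)/def2-SVP in the gas phase stands at 83.2 kcal/mol above the minimum at the reactant end of the path; C6-N9 is 1.68 Å long (bond order 0.84), C6-C1 is 2.52 Å long (0.06).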